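Stand with me at the reactant end of the path and look at what you have in front of you: the nitrone `C/[CH:7]=[N+:6](/C)[O-:3]` and the isocyanate `O=[N+]([O-])c1ccc([N:8]=[C:1]=O)cc1`, every bond as drawn. Here is the step you are going to follow: `C/[CH:7]=[N+:6](/C)[O-:3].O=[N+]([O-])c1ccc([N:8]=[C:1]=O)cc1>>C[C@@H:7]1[N:6](C)[O:3][C:1](=O)[N:8]1c1ccc([N+](=O)[O-])cc1`. As drawn, from left to right, this step is a 1,3-dipolar cycloaddition of a nitrone to an isocyanate.

Take the left-hand side atom by atom. In the nitrone, C7 carries a methyl group and a double bond to N6. N6 carries a second methyl group and the positive formal charge, and O3, bonded to N6, carries the negative one. In the isocyanate, C1 stands between N8 and its own oxygen, with a double bond to each, and N8 carries the benzene ring with its nitro group.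

Now compare the two sides. Two bonds form, C7-N8 and O3-C1, so the two ends of the nitrone, C7 and O3, each take a new partner from the isocyanate. C7-N6 drops to a single bond, and N8-C1 drops to a single bond. The drawn product has a five-membered ring, and C1 keeps its double bond to the outer oxygen. The transition state in this calculation is exo, with the reacting atoms in a ring of five atoms.

You need two conventions for the walk along the path. Unless something else is named, barriers are counted from the complex of the two partners and given in electronic energy, in the gas phase, at B3LYP-D3(BJ)/def2-SVP. Also, by bond order is meant the Wiberg bond order in the IAO basis.

Keep your eyes on C7-N8 and O3-C1 as you go. Once 50% of the stretch of the path in which the bonds change lies behind, the electronic energy at B3LYP-D3(BJ)/def2-SVP in the gas phase has come to 12.8 kcal/mol above the complex of the two partners; C7-N8 measures 2.55 Å (bond order 0.07), O3-C1 measures 1.66 Å (0.57).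

Where does the transition state lie? The transition state comes at 62% of the stretch of the path in which the bonds change. Judged by how far the bond changes have come at the transition state, 43% on average (under 40% early, over 60% late), the transition state is central; the per cent of the stretch says where it lies on the way, which is another measure.

How high is that saddle point? Here you meet a barrier that comes to 13.9 kcal/mol above the complex of the two partners, in electronic energy at B3LYP-D3(BJ)/def2-SVP in the gas phase. Beside it stands a barrier that comes to 12.2 kcal/mol above the complex of the two partners, in electronic energy at ωB97M-V/def2-TZVP//B3LYP-D3(BJ)/def2-SVP in the gas phase.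

Do the bonds change together or one after the other? Along the path O3-C1 changes before C7-N8. O3-C1 has made half of its change by 45% of the stretch of the path in which the bonds change, and C7-N8 has made half of its change by 77% of that stretch. Along the path the bonds change in one stage.

Now go on past the transition state and look again at C7-N8 and O3-C1. Once 99% of the stretch of the path in which the bonds change lies behind, the electronic energy at B3LYP-D3(BJ)/def2-SVP in the gas phase has come to 10.3 kcal/mol below the complex of the two partners; C7-N8 measures 1.61 Å (bond order 0.86), O3-C1 measures 1.38 Å (0.98).

The point at 99% of that stretch is not the path's end: its energy stands 10.0 kcal/mol above the minimum at the product end of the path. The calculation finds a reaction energy that comes to -20.3 kcal/mol between the minima at the two ends of the path, in electronic energy at B3LYP-D3(BJ)/def2-SVP in the gas phase.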